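Which groups sit at the reacting atoms in `c1csc([CH:1]=[CH2:3])c1.N#Cc1cccc([C:10](=[O:6])[O:7][OH:8])c1>>c1csc([C@@H:1]2[CH2:3][O:8]2)c1.N#Cc1cccc([C:10]([OH:6])=[O:7])c1`? C1 carries a thiophene ring, joined at the ring carbon next to sulfur, and C3 is a methylene end, double-bonded to C1. In the peracid, O8 is bonded to O7 and H8. C10 carries the carbonyl oxygen O6 and also O7, and it stands on a benzene ring with a cyano group in the meta position.

Which bonds change in the drawing? C3-O8, C1-O8 and H8-O6 form, while O8-H8 and O8-O7 break. C3-C1 drops to a single bond, O7-C10 rises to a double bond and C10-O6 drops to a single bond.

The step drawn here, read from left to right, is an epoxidation of an alkene by a peracid (the Prilezhaev reaction).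

How high should the barrier be, judged from the structures alone? The forecaster pictured electrons flowing from the alkene pi bond into the antibonding orbital of O8-O7. The forecaster reasoned that the thiophene ring would raise the alkene pi orbital and make this alkene more nucleophilic than a simple terminal olefin. It reasoned that the cyano group would make O8 a better electrophile. It thought the shift of H8 to O6 nearly free in cost. Both effects were expected to bring the barrier well below that of an unactivated alkene with a plain peracid. For the reaction energy, the forecaster reasoned that a weak oxygen-oxygen bond and a pi bond would be traded for two strong carbon-oxygen bonds. It judged that exchange exothermic, and the lost conjugation between the ring and the former double bond should trim it a little.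

What does the saddle point cost? What follows is electronic energy at ωB97M-V/def2-TZVP on geometries from B3LYP-D3(BJ)/def2-SVP in the gas phase wherever nothing else is named, with each barrier counted from the separated molecules. The calculation finds a 20.9 kcal/mol barrier in electronic energy above the separated molecules at ωB97M-V/def2-TZVP//B3LYP-D3(BJ)/def2-SVP in the gas phase. The blind forecast of 14.0 kcal/mol for the barrier in electronic energy above the separated molecules at ωB97M-V/def2-TZVP//B3LYP-D3(BJ)/def2-SVP in the gas phase came out 6.9 kcal/mol too low.

Does that figure depend on the kind of energy? Zero-point energy is the vibrational energy that a molecule keeps even at absolute zero. Adding it brings a 20.8 kcal/mol barrier in electronic energy with zero-point energy above the separated molecules at ωB97M-V/def2-TZVP//B3LYP-D3(BJ)/def2-SVP in the gas phase. Enthalpy comes to a 20.9 kcal/mol barrier in enthalpy above the separated molecules at ωB97M-V/def2-TZVP//B3LYP-D3(BJ)/def2-SVP in the gas phase. The next kind gives a 31.8 kcal/mol barrier in free energy (harmonic, 1 atm) above the separated molecules at ωB97M-V/def2-TZVP//B3LYP-D3(BJ)/def2-SVP in the gas phase. Treating the low modes differently yields a 34.1 kcal/mol barrier in free energy (low modes after Grimme, 1 atm) above the separated molecules at ωB97M-V/def2-TZVP//B3LYP-D3(BJ)/def2-SVP in the gas phase. The standard state comes last, with a 29.9 kcal/mol barrier in free energy (harmonic, 1 M) above the separated molecules at ωB97M-V/def2-TZVP//B3LYP-D3(BJ)/def2-SVP in the gas phase and a 32.2 kcal/mol barrier in free energy (low modes after Grimme, 1 M) above the separated molecules at ωB97M-V/def2-TZVP//B3LYP-D3(BJ)/def2-SVP in the gas phase.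

What do other levels give on the same geometries? The barrier in electronic energy above the separated molecules in the gas phase, always with the saddle point and the minima on both sides as optimised at B3LYP-D3(BJ)/def2-SVP, comes to 8.9 kcal/mol at B3LYP-D3(BJ)/def2-SVP, 24.2 kcal/mol at M06-2X/def2-TZVP, 12.9 kcal/mol at PBE0-D3(BJ)/def2-SVP, 17.7 kcal/mol at ωB97X-D/6-311+G(d,p) and 20.9 kcal/mol at ωB97M-V/def2-TZVP. Against the geometry's own level, in electronic energy in the gas phase, the change from B3LYP-D3(BJ)/def2-SVP to PBE0-D3(BJ)/def2-SVP//B3LYP-D3(BJ)/def2-SVP raises the barrier, counted from the separated molecules, by 4.0 kcal/mol. In electronic energy in the gas phase, the change from B3LYP-D3(BJ)/def2-SVP to ωB97X-D/6-311+G(d,p)//B3LYP-D3(BJ)/def2-SVP raises the barrier, counted from the separated molecules, by 8.8 kcal/mol. In electronic energy in the gas phase, the change from B3LYP-D3(BJ)/def2-SVP to M06-2X/def2-TZVP//B3LYP-D3(BJ)/def2-SVP raises the barrier, counted from the separated molecules, by 15.3 kcal/mol.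

Where does the step lead? It ends with a reaction energy of -51.1 kcal/mol in electronic energy between the minima at the two ends of the path at ωB97M-V/def2-TZVP//B3LYP-D3(BJ)/def2-SVP in the gas phase. It also shows a reaction energy of -49.5 kcal/mol in electronic energy between the minima at the two ends of the path at B3LYP-D3(BJ)/def2-SVP in the gas phase. It further has a reaction energy of -48.5 kcal/mol in electronic energy between the separate, relaxed molecules of the two sides at ωB97M-V/def2-TZVP//B3LYP-D3(BJ)/def2-SVP in the gas phase. The blind forecast of -53.0 kcal/mol for the reaction energy in electronic energy between the separate, relaxed molecules of the two sides at ωB97M-V/def2-TZVP//B3LYP-D3(BJ)/def2-SVP in the gas phase came out 4.5 kcal/mol too low.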